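We start from the two structures alone, written out in full: `Clc1ccc([C:8]([O:9][CH2:4][C:7]#[CH:6])=[CH2:2])cc1>>Clc1ccc([C:8](=[O:9])[CH2:2][CH:6]=[C:7]=[CH2:4])cc1`. The forecaster thought of a ring on seeing them: the six atoms C2, C8, O9, C4, C7 and C6 should form one cyclic array.

The step drawn here, read from left to right, is a propargyl Claisen-type [3,3]-sigmatropic rearrangement to an allene.

Let us read the left side slowly. C8 carries the aryl ring with its chlorine, holds a double bond to the terminal carbon C2, and is tied to the ether oxygen O9. From O9 a single bond runs to the methylene carbon C4, and C4 is joined to C7, which shares a triple bond with the terminal carbon C6. Now the right side. C2-C6 is a new bond and O9-C4 is lost. C8-O9 rises to a double bond, C2-C8 drops to a single bond, and C4-C7 rises to a double bond. C7-C6, triple on the left, is double on the right. So the enol ether has become a ketone and the alkyne an allene.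

What should the saddle point look like to somebody holding only these drawings? The forecaster reasoned that the aryl ring on C8 would donate into the enol ether. It expected that donation to stabilise positive character gathering at C8 and O9 as the carbon-oxygen bond loosened. The breaking bond should therefore stretch relatively far while the forming bond should still be long. The forecaster judged the carbonyl a large payoff, and it reasoned that the step should be clearly exothermic. It concluded that the transition state should stay geometrically balanced, so it should count as central. For the barrier, the forecaster argued that the aryl conjugation should lower it a little, while the alkyne terminus should be slightly less willing to bend.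

Now we open the calculation, beginning with the bond that has to break. The path opens with O9-C4 measuring 1.43 Å at the reactant end of the path, and the saddle point shows O9-C4 measuring 1.63 Å at the transition state. The forecast of 1.98 Å for O9-C4 is 0.35 Å longer than the calculated value.

For the new carbon-carbon bond, the optimised structure has C2-C6 measuring 2.06 Å. On that distance, the forecast of 2.25 Å for C2-C6 is 0.19 Å longer than the calculated value. We finish with this bond at C2-C6 measuring 1.52 Å at the product end of the path.

One convention for what comes next: by bond order is meant the Wiberg bond order in the IAO basis, by charge the IAO charge, at B3LYP-D3(BJ)/def2-SVP. The two bonds being made and broken show C2-C6 with a bond order of 0.41 at the transition state and O9-C4 with a bond order of 0.67. Around the ring, the calculation has C8-O9 with a bond order of 1.23 and C4-C7 with a bond order of 1.26. The remaining ring bonds come as C2-C8 with a bond order of 1.43 and C7-C6 with a bond order of 2.41. In terms of progress, C2-C6 stands at 41% of its change in bond order, and O9-C4 stands at 28% of its change in bond order. On average the two forming and breaking bonds stand at 35% of their change in bond order. Where does that place the saddle point along the path? The blind forecast that the transition state would be central does not hold: this is an early transition state.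

Last comes the height of the climb, and we write our convention on the board: barriers are counted from the reactant at its lowest located minimum; unless something else is named they are given in electronic energy, in the gas phase, at PBE0-D3(BJ)/def2-SVP//B3LYP-D3(BJ)/def2-SVP. For the step as a whole, the calculation has a reaction energy in electronic energy between the separate, relaxed molecules of the two sides at PBE0-D3(BJ)/def2-SVP//B3LYP-D3(BJ)/def2-SVP in the gas phase that comes to -29.3 kcal/mol. Now the climb itself: the barrier in electronic energy above the reactant at its lowest located minimum in the gas phase, always with the saddle point and the minima on both sides as optimised at B3LYP-D3(BJ)/def2-SVP, comes to 24.2 kcal/mol at B3LYP-D3(BJ)/def2-SVP, 24.3 kcal/mol at B3LYP-D3(BJ)/def2-TZVP, 30.3 kcal/mol at M06-2X/def2-TZVP, 29.5 kcal/mol at ωB97X-D/def2-TZVP and 24.1 kcal/mol at PBE0-D3(BJ)/def2-SVP. The blind forecast of 26.0 kcal/mol for the barrier in electronic energy above the reactant at its lowest located minimum at PBE0-D3(BJ)/def2-SVP//B3LYP-D3(BJ)/def2-SVP in the gas phase lies 1.9 kcal/mol over the calculated value and counts as a hit.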